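`CC(=O)[CH:3]=[N+:5]=[N-:6].FC(F)(F)[C:4]#[N:2]`

Both reactions start from the same diazo ketone, `CC(=O)[CH:3]=[N+:5]=[N-:6]`, in which C3 bears an acetyl group and a hydrogen and is joined to the chain of N5 and N6. The partner is a nitrile, with C4 triple-bonded to N2: `FC(F)(F)[C:4]#[N:2]` in the trifluoromethyl member and `c1coc([C:4]#[N:2])n1` in the oxazol-2-yl member. As drawn, the trifluoromethyl member runs `CC(=O)[CH:3]=[N+:5]=[N-:6].FC(F)(F)[C:4]#[N:2]>>CC(=O)[C@H:3]1[N:5]=[N:6][N:2]=[C:4]1C(F)(F)F`, and the oxazol-2-yl member runs `CC(=O)[CH:3]=[N+:5]=[N-:6].c1coc([C:4]#[N:2])n1>>CC(=O)[C@@H:3]1[N:5]=[N:6][N:2]=[C:4]1c1ncco1`. Two bonds form, C3-C4 and N6-N2, and a ring of five atoms closes through C3, N5, N6, N2 and C4. C3-N5 drops to a single bond, and C4-N2 drops to a double bond. The two reactions differ only in the group on C4, which sits directly on an atom that gains a bond.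

What does this one exchange do to the barrier? Does it reach C3-C4, the new bond at the substituted carbon, or N6-N2, the new bond at the nitrogen end of the nitrile? Does it shift the charge on C4 and N2? And where does the step end?

The energies come in here. Barriers are counted from the separated molecules; unless something else is named they are given in electronic energy, in the gas phase, at ωB97M-V/def2-TZVP//B3LYP-D3(BJ)/def2-SVP. The calculation finds that from the oxazol-2-yl member to the trifluoromethyl member the barrier in electronic energy above the separated molecules at ωB97M-V/def2-TZVP//B3LYP-D3(BJ)/def2-SVP in the gas phase goes down by 3.3 kcal/mol, from 20.5 kcal/mol to 17.2 kcal/mol.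

Both transition states have the reacting atoms in a ring of five atoms, with the acetyl carbonyl group s-trans to the reacting C3-N5 double bond. The bond orders are of Wiberg's kind, in the IAO basis and the charges are IAO charges, at B3LYP-D3(BJ)/def2-SVP. The group stands on C4. The bond to ask about next is C3-C4, and then N6-N2. In the optimised structures, the two members are about the same in the C3-C4 distance, the N6-N2 distance, the charge on C3 and the charge on N6, all at the transition state. Within each member, which of the two new bonds has come further? C3-C4 is further along than N6-N2 at the transition state of the trifluoromethyl member, and at the transition state of the oxazol-2-yl member, C3-C4 is further along than N6-N2. Along the path, the transition state is early in both members.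

Two reacting atoms remain, those of the nitrile unit. Turning to the atom that carries the group, the charge on C4 at the transition state of the oxazol-2-yl member, 0.06 e, is more positive than that at the transition state of the trifluoromethyl member, 0.02 e. Its neighbour in the nitrile unit is N2, and here the charge on N2 at the transition state of the trifluoromethyl member, -0.26 e, is more positive than that at the transition state of the oxazol-2-yl member, -0.29 e.

The step ends at the ring, `CC(=O)[C@H]1N=NN=C1C(F)(F)F` or `CC(=O)[C@@H]1N=NN=C1c1ncco1`, and the reaction energy in electronic energy between the separate, relaxed molecules of the two sides at ωB97M-V/def2-TZVP//B3LYP-D3(BJ)/def2-SVP in the gas phase for the oxazol-2-yl member, -12.5 kcal/mol, and that for the trifluoromethyl member, -13.0 kcal/mol, are about the same. Last comes the level on which the geometries were optimised, where the barrier in electronic energy above the separated molecules at B3LYP-D3(BJ)/def2-SVP in the gas phase for the trifluoromethyl member, 13.6 kcal/mol, is lower than that for the oxazol-2-yl member, 17.6 kcal/mol.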